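`CN(C)C(=O)[C:8]1=[CH:7][CH2:5][CH2:6]1>>CN(C)C(=O)[C:8]([CH:7]=[CH2:5])=[CH2:6]`

`O=C(C(F)(F)F)[C:8]1=[CH:7][CH2:5][CH2:6]1>>O=C(C(F)(F)F)[C:8]([CH:7]=[CH2:5])=[CH2:6]`

Read from left to right, both reactions drawn here are of one class: each is an electrocyclic ring opening of a cyclobutene.

The single change between the two structures is the group on C8. The dimethylcarbamoyl member carries there a carbonyl carbon bonded to a nitrogen with two methyl groups, and the trifluoroacetyl member carries a carbonyl carbon bonded to a trifluoromethyl group. Each reactant is a cyclobutene, a ring of four carbon atoms with one double bond. In the ring, C7 and C8 share the double bond, C7 bears one hydrogen, and C5 and C6 are methylene carbons, with C5 bonded to C7 and C6 bonded to C8. The same changes occur in both members. C5-C6 breaks, and the ring opens. C7-C8 drops to a single bond, while C5-C7 and C8-C6 each rise to a double bond. The varied group stands on C8, which is no end of C5-C6 but lies next to C6, one of its ends. The atoms of the group itself take no part in the drawn bond changes. Each product is an open-chain conjugated diene with methylene ends at C5 and C6, and it keeps the varied group on C8.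

Electronic energy and the gas phase hold for every barrier here; the zero of both barriers is the reactant at its lowest located minimum; both levels are asked on one set of geometries, optimised at B3LYP-D3(BJ)/def2-SVP; two barriers that lie 1.0 kcal/mol or less apart count as too close to call.

At B3LYP-D3(BJ)/def2-SVP one finds a barrier of 35.8 kcal/mol for the dimethylcarbamoyl member and of 34.1 kcal/mol for the trifluoroacetyl member; the gap is 1.7 kcal/mol, and the lower barrier is the trifluoroacetyl member's.

At ωB97M-V/def2-TZVP the calculation gives 37.5 kcal/mol for the dimethylcarbamoyl member and 36.1 kcal/mol for the trifluoroacetyl member; between the two lies a gap of 1.4 kcal/mol, the trifluoroacetyl member being the lower.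

With the change of level the dimethylcarbamoyl member's barrier moves by +1.7 kcal/mol and the trifluoroacetyl member's by +2.0 kcal/mol; the gap, the trifluoroacetyl member's barrier less the dimethylcarbamoyl member's, goes from -1.7 kcal/mol to -1.4 kcal/mol: a move of 0.3 kcal/mol.

For the 177 pairs counted in this class, which 120 reactions make up, a single barrier moves by a median of 2.3 kcal/mol, the gap of a pair by a median of 0.3 kcal/mol, signs left aside; eight of ten gaps keep within 1.1 kcal/mol; of the 110 pairs whose gap is called at B3LYP-D3(BJ)/def2-SVP, the order is kept at ωB97M-V/def2-TZVP by 99, turned round by none and too close to call for 11; this pair is among those counted.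

As for a further pair of this class, what the gap is at B3LYP-D3(BJ)/def2-SVP serves as the estimate at ωB97M-V/def2-TZVP, and 1.1 kcal/mol is what eight of ten keep within; a barrier by itself moves by 2.3 kcal/mol in the median, at least twice as far as a gap (0.3 kcal/mol); none of these numbers says how accurate either level is.

This pair's gap moves by 0.3 kcal/mol, within the 1.1 kcal/mol that eight of ten keep; and the order stands: the lower barrier is the trifluoroacetyl member's at B3LYP-D3(BJ)/def2-SVP and at ωB97M-V/def2-TZVP.

How often such an estimate holds was counted on some computed cases of the class; for further cases it may hold less often.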